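Question: for the step `[CH2:8]=[O+:5][O-:9].CC(=O)O[C:7]1=[CH:6]CCC1>>CC(=O)O[C@:7]12CCC[C@H:6]1[CH2:8][O:5][O:9]2`, how high is the barrier, how long are the two forming bonds at the transition state, and where on the path does that transition state lie?

On seeing the structures, the forecaster reasoned that this step should be strongly exothermic. The forecaster concluded that the transition state should therefore be early.

The step drawn here, read from left to right, is a 1,3-dipolar cycloaddition of a carbonyl oxide to an alkene. Partner A is `[CH2:8]=[O+:5][O-:9]`, which bears O5, C8 and O9, and partner B is `CC(=O)O[C:7]1=[CH:6]CCC1`, which bears C6 and C7.

Before any number, the drawings alone settle which atoms meet. Partner A has O5 in the middle, with C8 on one side and O9 on the other. It carries a formal positive charge on O5 and a formal negative charge on O9. Partner B has its double bond between C6 and C7, and the acetoxy group stands on C7. Its ring has five members. C8 joins C6 and O9 joins C7, so the two ends of partner A close onto the two ends of the double bond. C8-O5 drops to a single bond, and C6-C7 drops to a single bond. The product holds two fused five-membered rings, and one of them contains an oxygen-oxygen bond.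

The forecaster reasoned that C8 should be the electron-poor end of the dipole and O9 the electron-rich end. It reasoned that the acetoxy oxygen should push electron density onto C6, and that C7 could stabilize positive charge. The forecaster inferred that this matching of ends would give a polarized approach. It expected C8-C6 to be the shorter of the two contacts at the transition state, and it expected O9-C7 to be the longer. The forecaster judged carbonyl oxides to be very reactive dipoles. It reasoned that the frontier orbitals of such a dipole and an electron-rich alkene should lie close, and that the barrier above the complex of the partners should be low.

Now the geometry of the saddle point. The optimised structure has C8-C6 at 2.39 Å at the transition state, and the forecast of 2.12 Å for C8-C6 is 0.27 Å shorter than the calculated value. On the carbon-oxygen side stands O9-C7 at 2.55 Å. The forecast of 2.40 Å for O9-C7 is 0.15 Å shorter than the calculated value and counts as a hit. The product has C8-C6 at 1.54 Å at the product end of the path and O9-C7 at 1.40 Å.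

The charges are IAO charges and the bond orders are of Wiberg's kind, in the IAO basis, at B3LYP-D3(BJ)/def2-SVP. The next question is how much bonding has appeared across the two gaps. The saddle point carries a C8-C6 bond order of 0.22 at the transition state and an O9-C7 bond order of 0.12. C8-C6 has covered 19% of the way to its product bond order, and O9-C7 has covered 10% of the way to its product bond order. The two forming bonds have made 15% of their change in bond order on average. The drawn double bonds of the partners show a C8-O5 bond order of 1.43 and a C6-C7 bond order of 1.59. The two forming bonds carry a synchronicity of 0.71 at the transition state. The path has a single stage. The blind forecast that the transition state would be early holds: the saddle point is early.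

Orbitals and energies remain. What follows is electronic energy at ωB97M-V/def2-TZVP on geometries from B3LYP-D3(BJ)/def2-SVP in the gas phase wherever nothing else is named, with each barrier counted from the complex of the two partners. The frontier orbitals that face each other are the HOMO of partner B at -6.3 eV at B3LYP-D3(BJ)/def2-SVP and the LUMO of partner A at -2.6 eV at B3LYP-D3(BJ)/def2-SVP. The gap from the HOMO of partner B to the LUMO of partner A at B3LYP-D3(BJ)/def2-SVP, 3.7 eV, is smaller than the gap from the HOMO of partner A to the LUMO of partner B at B3LYP-D3(BJ)/def2-SVP, 6.4 eV. Partner B has given up 0.12 e of charge at the transition state, and partner A has taken up 0.12 e of charge at the transition state.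

The remaining question is what the two molecules pay to reach that point. The cost for the dipole is 4.0 kcal/mol of electronic energy to distort partner A into its transition-state shape at B3LYP-D3(BJ)/def2-SVP in the gas phase. The cost for the alkene is 2.7 kcal/mol of electronic energy to distort partner B into its transition-state shape at B3LYP-D3(BJ)/def2-SVP in the gas phase. Against these costs stands an electronic interaction energy of -16.8 kcal/mol between the two distorted partners at the transition state at B3LYP-D3(BJ)/def2-SVP in the gas phase. Across the whole path the calculation has a reaction energy of -69.0 kcal/mol in electronic energy between the minima at the two ends of the path at ωB97M-V/def2-TZVP//B3LYP-D3(BJ)/def2-SVP in the gas phase. The climb from the complex comes to a barrier of 2.5 kcal/mol in electronic energy above the complex of the two partners at ωB97M-V/def2-TZVP//B3LYP-D3(BJ)/def2-SVP in the gas phase. The blind forecast of 6.5 kcal/mol for the barrier in electronic energy above the complex of the two partners at ωB97M-V/def2-TZVP//B3LYP-D3(BJ)/def2-SVP in the gas phase lies 4.0 kcal/mol over the calculated value.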